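A ring of five atoms is where this reaction happens. `c1ccc([CH:3]=[N+:9]=[N-:4])cc1` brings C3, N9 and N4, and `C[C:8]#[C:7]c1ccoc1` brings C7 and C8. The diazo unit is a chain: C3 at one end, carrying the phenyl ring and a hydrogen, N9 in the middle, N4 at the other end. In the partner, C7 carries the furan ring and C8 carries the methyl group. The two ends of the chain have to bond to the two carbons of the triple bond, and there are two ways to pair them.

Path 1 is `c1ccc([CH:3]=[N+:9]=[N-:4])cc1.C[C:8]#[C:7]c1ccoc1>>C[C:8]1=[C:7](c2ccoc2)[N:4]=[N:9][C@H:3]1c1ccccc1`. Here C3-C8 forms and N4-C7 forms. The carbon with the furan ring ends up bonded to nitrogen, and the carbon with the methyl group ends up bonded to the carbon that holds the phenyl ring.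

Path 2 is `c1ccc([CH:3]=[N+:9]=[N-:4])cc1.C[C:8]#[C:7]c1ccoc1>>C[C:8]1=[C:7](c2ccoc2)[C@H:3](c2ccccc2)[N:9]=[N:4]1`. Here the pairing is crossed: C3-C7 forms and N4-C8 forms. Now the carbon with the methyl group is bonded to nitrogen, and the two carbons that carry the rings, C3 and C7, are neighbours.

Each product is a ring of five atoms with a double bond between N4 and N9, a double bond between C7 and C8, and C3 holding the phenyl ring and a hydrogen. On either path, C3-N9 drops to a single bond, and the triple bond between C7 and C8 ends as a double bond. The two products differ only in where the furan ring and the methyl group stand. For anyone planning to make one of these rings, that is the practical point: does the furan-bearing carbon end up next to nitrogen or next to C3?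

How far have the new bonds come at each transition state? How high is each barrier? Does one pairing have the lower barrier? And what tells the two transition states apart?

Take the new bonds. Bond orders are Wiberg bond orders in the IAO basis, at B3LYP-D3(BJ)/def2-SVP. On the uncrossed pairing, C3-C8 stands at 29% of its change in bond order at the transition state of path 1, and N4-C7 stands at 24% of its change in bond order. With the crossed pairing, C3-C7 stands at 27% of its change in bond order at the transition state of path 2, and N4-C8 stands at 27% of its change in bond order.

Now the heights. Both paths start from the same two molecules. The setting, unless another is named: electronic energy, ωB97M-V/def2-TZVP//B3LYP-D3(BJ)/def2-SVP, the gas phase, with a barrier measured from the separated molecules. Set side by side, the barrier in electronic energy above the separated molecules at ωB97M-V/def2-TZVP//B3LYP-D3(BJ)/def2-SVP in the gas phase on path 1, 18.4 kcal/mol, and that on path 2, 17.5 kcal/mol, are about the same. Put as a gap, the barrier in electronic energy above the separated molecules at ωB97M-V/def2-TZVP//B3LYP-D3(BJ)/def2-SVP in the gas phase of path 2 and that of path 1 lie 0.9 kcal/mol apart, which counts as about the same. For the choice between the two pairings, path 2 and path 1 lie too close to name a winner.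

What, then, can be said about the two transition states themselves? Where does each stand on the way from the starting molecules to the ring? The transition state is early in both paths, and the mean share of their change in bond order that the two forming bonds have made at the transition state of path 1, 27%, and that at the transition state of path 2, 27%, are about the same. How evenly do the two new bonds grow on each path? The synchronicity at the transition state of path 1, 0.91, is smaller than that at the transition state of path 2, 1.00.

And the two rings at the end of the paths? The reaction energy in electronic energy between the separate, relaxed molecules of the two sides at ωB97M-V/def2-TZVP//B3LYP-D3(BJ)/def2-SVP in the gas phase on path 1, -53.0 kcal/mol, and that on path 2, -53.8 kcal/mol, are about the same.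

One last look at the two barriers, now with the method behind the optimised structures: the barrier in electronic energy above the separated molecules at B3LYP-D3(BJ)/def2-SVP in the gas phase on path 1, 15.0 kcal/mol, and that on path 2, 14.2 kcal/mol, are about the same.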